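The question: for the step `C/[N:6]=[C:9](\C1CC1)[CH-:8][N+:3]#[C:5]C1CC1>>C[n:6]1[c:9](C2CC2)[cH:8][n:3][c:5]1C1CC1`, what does "the barrier" come to, and how does that figure vary with the kind of energy and the starting point of the count?

C5-N6 forms, and that is the one new bond; no bond breaks as drawn. C9-N6 drops to a single bond and C8-C9 rises to a double bond in a Kekulé drawing of the product, while C5-N3 is drawn triple in the reactant and double in that drawing. In the reactant, N3 carries the formal positive charge and C8 the formal negative charge; C5 and C9 each bear a cyclopropyl group, and N6 bears a methyl group. The product `Cn1c(C2CC2)cnc1C1CC1` carries no formal charge and has a five-membered ring. The step drawn here, read from left to right, is a ring closure of a C-imidoyl nitrile ylide to an imidazole.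

How high is the saddle point between these two structures? How far does its number move from one kind of energy to the next? From where is it counted?

What follows is electronic energy at ωB97M-V/def2-TZVP on geometries from B3LYP-D3(BJ)/def2-SVP in the gas phase, with each barrier counted from the reactant at its lowest located minimum, wherever nothing else is named. The answer starts from the bare electronic energy, where the step has a barrier of 1.3 kcal/mol in electronic energy above the reactant at its lowest located minimum at ωB97M-V/def2-TZVP//B3LYP-D3(BJ)/def2-SVP in the gas phase. With zero-point energy, the step has a barrier of 1.1 kcal/mol in electronic energy with zero-point energy above the reactant at its lowest located minimum at ωB97M-V/def2-TZVP//B3LYP-D3(BJ)/def2-SVP in the gas phase. The next kind of energy is enthalpy, with a barrier of 0.6 kcal/mol in enthalpy above the reactant at its lowest located minimum at ωB97M-V/def2-TZVP//B3LYP-D3(BJ)/def2-SVP in the gas phase. At the level of the geometries, the barrier, counted from the reactant at its lowest located minimum, moves by 0.7 kcal/mol when enthalpy takes the place of electronic energy at B3LYP-D3(BJ)/def2-SVP in the gas phase: the two values count as about the same. Free energy comes next, and the calculation places the step at a barrier of 1.8 kcal/mol in free energy (harmonic, 1 atm) above the reactant at its lowest located minimum at ωB97M-V/def2-TZVP//B3LYP-D3(BJ)/def2-SVP in the gas phase. At the level of the geometries, the barrier, counted from the reactant at its lowest located minimum, moves by 0.5 kcal/mol when free energy (harmonic, 1 atm) takes the place of electronic energy at B3LYP-D3(BJ)/def2-SVP in the gas phase: the two values count as about the same.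

The treatment of low modes after Grimme gives each vibration an entropy between that of a harmonic oscillator and that of a free rotor, closer to the rotor the softer the vibration, while zero-point energy and enthalpy stay harmonic. With this treatment, the step has a barrier of 1.6 kcal/mol in free energy (low modes after Grimme, 1 atm) above the reactant at its lowest located minimum at ωB97M-V/def2-TZVP//B3LYP-D3(BJ)/def2-SVP in the gas phase.

The standard state is the final change of setting. The harmonic treatment then gives a barrier of 1.8 kcal/mol in free energy (harmonic, 1 M) above the reactant at its lowest located minimum at ωB97M-V/def2-TZVP//B3LYP-D3(BJ)/def2-SVP in the gas phase. The treatment of low modes gives a barrier of 1.6 kcal/mol in free energy (low modes after Grimme, 1 M) above the reactant at its lowest located minimum at ωB97M-V/def2-TZVP//B3LYP-D3(BJ)/def2-SVP in the gas phase.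

Only one molecule reacts, so no separated partners enter the count. The path does have its own end as a starting point. Counted from there, the step has a barrier of 1.3 kcal/mol in electronic energy above the minimum at the reactant end of the path at ωB97M-V/def2-TZVP//B3LYP-D3(BJ)/def2-SVP in the gas phase.

The path ends with a reaction energy that comes to -66.9 kcal/mol in electronic energy between the minima at the two ends of the path at ωB97M-V/def2-TZVP//B3LYP-D3(BJ)/def2-SVP in the gas phase. The calculation also has a reaction energy that comes to -60.4 kcal/mol in electronic energy between the minima at the two ends of the path at B3LYP-D3(BJ)/def2-SVP in the gas phase.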